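I start from the drawing: `C[N:3]=[N+:1]=[N-:8].COC(=O)C[C:4]#[C:2]C>>COC(=O)C[c:4]1[n:3](C)[n:1][n:8][c:2]1C`. N3 carries a methyl group. C2 carries a methyl group as well. C4 carries a methylene, and that methylene carries the ester group. N1 stands between N3 and N8.

As drawn, from left to right, this step is a 1,3-dipolar cycloaddition of an azide to an alkyne.

N3-C4 forms. N8-C2 forms. The product is drawn with a five-membered ring.

How high should the climb be? The forecaster reasoned that the methylene insulated the ester group from the triple bond. It reasoned that neither substituent offered the alkyne any real activation. The forecaster judged the frontier orbital gap large in both directions. It expected a sluggish reaction between unactivated partners.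

And the energy of the whole step? The forecaster reasoned that two pi bonds were traded for two new sigma bonds. It thought the aromatic product outweighed the cost of losing the cumulated bonding of the azide. It expected a negative reaction energy from that exchange.

Now I need numbers, and I have to fix what they mean. Unless something else is named, an energy here is an electronic energy at ωB97M-V/def2-TZVP on geometries from B3LYP-D3(BJ)/def2-SVP in the gas phase and a barrier is counted from the separated molecules.

I begin with the bare saddle point. The calculation gives a 19.2 kcal/mol barrier at ωB97M-V/def2-TZVP//B3LYP-D3(BJ)/def2-SVP in the gas phase, in electronic energy, above the separated molecules. On the height of that saddle point, the blind forecast of 27.0 kcal/mol for the barrier in electronic energy above the separated molecules at ωB97M-V/def2-TZVP//B3LYP-D3(BJ)/def2-SVP in the gas phase turned out 7.8 kcal/mol too high.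

I keep the saddle point and change the kind of energy, one move at a time. I turn to zero-point energy and write down a 20.6 kcal/mol barrier at ωB97M-V/def2-TZVP//B3LYP-D3(BJ)/def2-SVP in the gas phase, in electronic energy with zero-point energy, above the separated molecules. Enthalpy comes next, with a 19.9 kcal/mol barrier at ωB97M-V/def2-TZVP//B3LYP-D3(BJ)/def2-SVP in the gas phase, in enthalpy, above the separated molecules. Free energy is the move I watch, and I reach a 34.3 kcal/mol barrier at ωB97M-V/def2-TZVP//B3LYP-D3(BJ)/def2-SVP in the gas phase, in free energy (harmonic, 1 atm), above the separated molecules. The treatment of low modes is my next choice, and it gives a 34.1 kcal/mol barrier at ωB97M-V/def2-TZVP//B3LYP-D3(BJ)/def2-SVP in the gas phase, in free energy (low modes after Grimme, 1 atm), above the separated molecules.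

One choice remains. The standard state of a free energy is the reference that fixes how much of each species is present: a pressure for a gas, a concentration for a dissolved species.

With the standard state switched, I write a 32.4 kcal/mol barrier at ωB97M-V/def2-TZVP//B3LYP-D3(BJ)/def2-SVP in the gas phase, in free energy (harmonic, 1 M), above the separated molecules. Keeping that switch, the low-mode treatment gives a 32.2 kcal/mol barrier at ωB97M-V/def2-TZVP//B3LYP-D3(BJ)/def2-SVP in the gas phase, in free energy (low modes after Grimme, 1 M), above the separated molecules.

Now I hold the geometries still and change the level. On the geometries optimised at B3LYP-D3(BJ)/def2-SVP, the saddle point's and those of the minima on both sides, the barrier in electronic energy above the separated molecules in the gas phase comes to 12.8 kcal/mol at B3LYP-D3(BJ)/def2-SVP, 19.3 kcal/mol at B3LYP/6-31G(d), 12.0 kcal/mol at B3LYP-D3(BJ)/6-31G(d), 13.2 kcal/mol at PBE0-D3(BJ)/def2-SVP and 19.2 kcal/mol at ωB97M-V/def2-TZVP.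

I take the shifts one at a time. From B3LYP-D3(BJ)/def2-SVP to B3LYP/6-31G(d)//B3LYP-D3(BJ)/def2-SVP the barrier, counted from the separated molecules, rises by 6.5 kcal/mol; both barriers are in electronic energy in the gas phase. Next, from B3LYP-D3(BJ)/def2-SVP to B3LYP-D3(BJ)/6-31G(d)//B3LYP-D3(BJ)/def2-SVP the barrier, counted from the separated molecules, moves by 0.8 kcal/mol: the two values count as about the same; both barriers are in electronic energy in the gas phase. Then, from B3LYP-D3(BJ)/def2-SVP to PBE0-D3(BJ)/def2-SVP//B3LYP-D3(BJ)/def2-SVP the barrier, counted from the separated molecules, moves by 0.4 kcal/mol: the two values count as about the same; both barriers are in electronic energy in the gas phase.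

That leaves where the step leads.

I find a reaction energy of -69.7 kcal/mol at ωB97M-V/def2-TZVP//B3LYP-D3(BJ)/def2-SVP in the gas phase, in electronic energy, between the minima at the two ends of the path.

I also note a reaction energy of -67.1 kcal/mol at B3LYP-D3(BJ)/def2-SVP in the gas phase, in electronic energy, between the minima at the two ends of the path.

I also have a reaction energy of -76.0 kcal/mol at ωB97M-V/def2-TZVP//B3LYP-D3(BJ)/def2-SVP in the gas phase, in electronic energy, between the separate, relaxed molecules of the two sides.

The blind forecast of -55.0 kcal/mol for the reaction energy in electronic energy between the separate, relaxed molecules of the two sides at ωB97M-V/def2-TZVP//B3LYP-D3(BJ)/def2-SVP in the gas phase turned out 21.0 kcal/mol too high.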